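Student: Take `C[CH2:6][O:3]N[N:7]=[O:8]>>C[CH2:6][N+:7](N[O-:3])=[O:8]`: what does this step ask of the molecule, how high is its barrier, and what margin do I keep on a further step like it?

Tutor: C6-N7 forms. C6-O3 breaks. A carbon-nitrogen bond forms and a carbon-oxygen bond breaks: this step and the other members of its class, steps that start from one molecule, taken from two public data sets and computed anew, share this pattern of bonds. Membership goes by the changing bonds and by which of them share an atom, not by what else the molecule bears; the largest member has 10 non-hydrogen atoms.

Start with the reactant, an open chain of six non-hydrogen atoms: a methyl carbon, C6, O3, a nitrogen with one hydrogen, N7 and O8. C6 is a methylene carbon, bearing the methyl group and two hydrogens, and with the methyl group it makes up an ethyl group on O3. O3 has two single bonds, one to C6 and one to the central nitrogen. N7 is the next atom along the chain from that nitrogen and carries a double bond to O8, a nitroso group with no formal charge. The two changing bonds share C6, and the atoms they link to it, O3 and N7, stand on the same nitrogen. In the product N7 has three neighbours, C6, O8 and the central nitrogen, and bears a formal positive charge; O3, bonded to that nitrogen alone, bears a formal negative charge.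

In this class one molecule passes through the saddle point; its barriers here are measured from the minimum at the reactant end of the path, at B3LYP-D3(BJ)/def2-SVP, on that level's own geometries and harmonic frequencies, the gas ideal at 1 atm, 298.15 K. The Gibbs free energy of activation is the electronic barrier plus the changes in zero-point energy and thermal enthalpy, plus the entropy term, which is minus the temperature times the change in entropy. This step's barrier goes from 51.8 kcal/mol in electronic energy to 50.5 kcal/mol in free energy: by -1.3 kcal/mol. In the 111 steps counted for this class the median correction is -1.6 kcal/mol, four in five from -2.4 kcal/mol to -0.5 kcal/mol; this step's correction lies inside that range. A margin of 1.1 kcal/mol around the electronic barrier less 1.6 kcal/mol took in at least four in five of these steps: keep it for a further step. Here: 51.8 kcal/mol less 1.6 kcal/mol leaves 50.2 kcal/mol, against 50.5 kcal/mol computed: 0.3 kcal/mol apart, inside the margin. With the geometries unchanged, a better level, ωB97M-V/def2-TZVP, gives this step an electronic barrier of 60.5 kcal/mol.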